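What can be read off the drawings alone? The diene `[CH2:1]=[CH:5][C:6](=[CH2:3])F` carries a fluorine on C6, an inner carbon, and its ends C1 and C3 are plain methylene groups. The partner `O=C1C=CC(=O)[C:4](Cl)=[CH:7]1` is a ring of six atoms with two carbonyl groups; C4 bears a chlorine, C7 a hydrogen, and each of the two sits next to a carbonyl carbon. In the product `O=C1C=CC(=O)[C@:4]2(Cl)[CH2:3][C:6](F)=[CH:5][CH2:1][C@H:7]12` C1-C7 and C3-C4 are new bonds. C5-C6 rises to a double bond, while C1-C5, C6-C3 and C7-C4 each drop to a single bond. The reacting atoms form a ring of six at the transition state, which is endo.

How high should the climb be? The forecaster reasoned that the two carbonyl groups and the chlorine make the ring a willing taker of electrons for a mildly giving diene. It thought that the fluorine would disturb without helping. The forecaster expected the fully substituted carbon made at C4 to add something to an otherwise ordinary barrier. For the reaction energy, the forecaster argued that trading two pi bonds for two sigma bonds should release a good deal, and it expected the new centre at C4 and the ring fusion to take some of that back.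

A number needs its convention: barriers are counted from the separated molecules; unless something else is named they are given in electronic energy, in the gas phase, at ωB97M-V/def2-TZVP//B3LYP-D3(BJ)/def2-SVP. With that fixed, the saddle point stands for a 15.9 kcal/mol barrier in electronic energy above the separated molecules at ωB97M-V/def2-TZVP//B3LYP-D3(BJ)/def2-SVP in the gas phase. On the height of the climb: the blind forecast of 17.0 kcal/mol for the barrier in electronic energy above the separated molecules at ωB97M-V/def2-TZVP//B3LYP-D3(BJ)/def2-SVP in the gas phase was 1.1 kcal/mol too high, which counts as a hit. The blind forecast of -33.0 kcal/mol for the reaction energy in electronic energy between the separate, relaxed molecules of the two sides at ωB97M-V/def2-TZVP//B3LYP-D3(BJ)/def2-SVP in the gas phase was 12.1 kcal/mol too high.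

What does the same saddle point cost in other kinds of energy? For the vibrations at rest, going from electronic energy to electronic energy with zero-point energy at B3LYP-D3(BJ)/def2-SVP in the gas phase raises the barrier, counted from the separated molecules, by 1.3 kcal/mol. Next, going from electronic energy to enthalpy at B3LYP-D3(BJ)/def2-SVP in the gas phase moves the barrier, counted from the separated molecules, by 0.7 kcal/mol, which counts as about the same. In free energy the calculation arrives at a 30.9 kcal/mol barrier in free energy (harmonic, 1 atm) above the separated molecules at ωB97M-V/def2-TZVP//B3LYP-D3(BJ)/def2-SVP in the gas phase. With the low modes treated otherwise, it becomes a 31.3 kcal/mol barrier in free energy (low modes after Grimme, 1 atm) above the separated molecules at ωB97M-V/def2-TZVP//B3LYP-D3(BJ)/def2-SVP in the gas phase. The standard state of a free energy for dissolved species is a fixed molar concentration of each, in place of a fixed gas pressure. Referred to it, one finds a 29.0 kcal/mol barrier in free energy (harmonic, 1 M) above the separated molecules at ωB97M-V/def2-TZVP//B3LYP-D3(BJ)/def2-SVP in the gas phase.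

How much hangs on the level? Here keeping the structures of the saddle point and of the minima on both sides as B3LYP-D3(BJ)/def2-SVP gave them, the barrier in electronic energy above the separated molecules in the gas phase is 9.3 kcal/mol at B3LYP-D3(BJ)/def2-SVP, 21.9 kcal/mol at B3LYP/6-31G(d), 14.9 kcal/mol at ωB97X-D/6-311+G(d,p), 13.3 kcal/mol at ωB97X-D/def2-SVP and 15.9 kcal/mol at ωB97M-V/def2-TZVP. As one of the shifts, set against B3LYP-D3(BJ)/def2-SVP, B3LYP/6-31G(d)//B3LYP-D3(BJ)/def2-SVP raises the barrier, counted from the separated molecules, by 12.6 kcal/mol, both in electronic energy in the gas phase.

And the medium? For the polar one, going from the gas phase to the SMD (solvation model based on density) continuum model of acetonitrile at B3LYP-D3(BJ)/def2-SVP, in electronic energy, lowers the barrier, counted from the separated molecules, by 1.2 kcal/mol. For the other, going from the gas phase to the SMD (solvation model based on density) continuum model of toluene at B3LYP-D3(BJ)/def2-SVP, in electronic energy, moves the barrier, counted from the separated molecules, by 0.0 kcal/mol, which counts as about the same.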